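The fluoro member is drawn as `C=C(F)/[CH:2]=[CH:5]\[CH:6]=[CH:3]/[CH3:4]>>C=C(F)[CH2:2]/[CH:5]=[CH:6]\[CH:3]=[CH2:4]`, and the methoxycarbonyl member as `C=C(C(=O)OC)/[CH:2]=[CH:5]\[CH:6]=[CH:3]/[CH3:4]>>C=C(C(=O)OC)[CH2:2]/[CH:5]=[CH:6]\[CH:3]=[CH2:4]`. Read from left to right, both reactions drawn here are of one class: each is a [1,5]-sigmatropic hydrogen shift.

Common to both reactions is the reacting chain, labelled alike in the two drawings. Each reactant is an open-chain triene with seven carbons in its main chain: a methyl carbon, C4, stands at one end, then come C3, C6, C5 and C2, and two unlabelled carbons complete the chain, the outer one a terminal methylene. The three double bonds as drawn are C3-C6, C5-C2 and the one between the unlabelled carbons. The hydrogen H4 passes from C4 to C2: H4-C4 breaks and H4-C2 forms. Along the carbons between them, C4-C3 rises to a double bond, C3-C6 drops to a single bond, C6-C5 rises to a double bond, and C5-C2 drops to a single bond. The two members differ in one group, which stands on the unlabelled carbon bonded to C2: a fluorine atom in the fluoro member, a methoxycarbonyl group in the methoxycarbonyl member. That carbon is next to C2, the atom that receives H4, and neither it nor the group has a bond that forms or breaks. In each product, C2 is a methylene carbon joining that substituted alkene unit to a diene running through C5, C6, C3 and C4, with C4 as its terminal methylene.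

Either member's barrier starts from the reactant at its lowest located minimum; the energies at both levels rest on the geometries optimised at B3LYP-D3(BJ)/def2-SVP; all barriers here are electronic energies in the gas phase; a gap is called only where it is larger than 1.0 kcal/mol. At M06-2X/def2-TZVP the calculation gives 41.0 kcal/mol for the fluoro member and 39.9 kcal/mol for the methoxycarbonyl member: the two lie 1.1 kcal/mol apart, and the methoxycarbonyl member has the lower barrier. The barriers at ωB97M-V/def2-TZVP are 40.5 kcal/mol for the fluoro member and 39.9 kcal/mol for the methoxycarbonyl member: 0.6 kcal/mol apart, and so too close to call. Set against M06-2X/def2-TZVP, ωB97M-V/def2-TZVP moves the fluoro member's barrier by -0.5 kcal/mol and the methoxycarbonyl member's by 0.0 kcal/mol; taken as the methoxycarbonyl member's barrier less the fluoro member's, the gap is -1.1 kcal/mol at M06-2X/def2-TZVP and -0.6 kcal/mol at ωB97M-V/def2-TZVP, a move of 0.5 kcal/mol. With 146 pairs of 105 reactions of this class counted, the median size of a barrier's move is 0.2 kcal/mol, that of a gap's move 0.1 kcal/mol; 0.4 kcal/mol or less holds for eight of ten gaps; counted over the 58 pairs whose gap is called at M06-2X/def2-TZVP: the same order at ωB97M-V/def2-TZVP in 53, the other order in none, too close to call in 5; this pair is one of those counted. For a further pair of this class, take the gap at M06-2X/def2-TZVP as the estimate of the gap at ωB97M-V/def2-TZVP, usually to within 0.4 kcal/mol; against a gap's 0.1 kcal/mol, a barrier's own median move is 0.2 kcal/mol: twice as much or more; these numbers leave aside how near either level comes to the truth. This pair's gap moves by 0.5 kcal/mol, beyond the 0.4 kcal/mol that eight of ten keep; the methoxycarbonyl member has the lower barrier at M06-2X/def2-TZVP; at ωB97M-V/def2-TZVP the two are too close to call.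

How often such an estimate holds was counted on some computed cases of the class; for further cases it may hold less often.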